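`COC(=O)C[N+:9](=[CH2:6])[O-:4].CNC(=O)[CH:5]=[CH2:1]`

The bonds at stake: C6-C5 forms, O4-C1 forms, C6-N9 drops to a single bond and C5-C1 drops to a single bond, as drawn in `COC(=O)C[N+:9](=[CH2:6])[O-:4].CNC(=O)[CH:5]=[CH2:1]>>CNC(=O)[C@@H:5]1[CH2:6][N:9](CC(=O)OC)[O:4][CH2:1]1`. The step drawn here, read from left to right, is a 1,3-dipolar cycloaddition of a nitrone to an alkene.

Read the left side atom by atom. In the nitrone, C6 is a methylene carbon joined by a double bond to N9. N9 carries the formal positive charge and O4, its single-bonded neighbour, the formal negative charge. N9 also bears a methylene group that leads to the methyl ester. In the alkene, C1 is the methylene end of the double bond, and C5 carries the methylcarbamoyl group. So C6 is joined to C5, and O4 is joined to C1.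

On the right, `CNC(=O)[C@H:5]1[CH2:1][O:4][N:9](CC(=O)OC)[CH2:6]1` holds a ring of five atoms, in the sequence C5, C6, N9, O4, C1, and N9 and O4 carry no formal charge. The methylcarbamoyl group stays on C5 and the ester side chain stays on N9. In the calculation the transition state is endo, with the amide carbonyl group s-cis to the C5-C1 double bond, and the reacting atoms form a ring of five atoms there.

Two terms come in here, energy and bond order. What follows is electronic energy at B3LYP-D3(BJ)/def2-SVP in the gas phase, with each barrier counted from the complex of the two partners, wherever nothing else is named. By bond order is meant the Wiberg bond order in the IAO basis, by charge the IAO charge. The path has a single stage.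

What do C6-C5 and O4-C1 show on the climb? At 24% of the stretch of the path in which the bonds change, the electronic energy at B3LYP-D3(BJ)/def2-SVP in the gas phase is 6.9 kcal/mol above the complex of the two partners, with C6-C5 at 2.54 Å (bond order 0.12), O4-C1 at 2.25 Å (0.18).

Then comes the top of the profile. Where does the transition state lie? The transition state is reached at 51% of the stretch of the path in which the bonds change.

How far have the bond changes come there? Judged by how far the bond changes have come at the transition state, 39% on average (under 40% early, over 60% late), the transition state is early; the per cent of the stretch says where it lies on the way, which is another measure.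

And how high is the transition state? The climb amounts to a 10.9 kcal/mol barrier in electronic energy above the complex of the two partners at B3LYP-D3(BJ)/def2-SVP in the gas phase. Beside it stands a 13.5 kcal/mol barrier in electronic energy above the complex of the two partners at ωB97M-V/def2-TZVP//B3LYP-D3(BJ)/def2-SVP in the gas phase.

Now back to the atoms C6, C5, O4 and C1. What distances and bond orders do C6-C5 and O4-C1 have on the far side of the transition state? At 74% of the stretch of the path in which the bonds change, the electronic energy at B3LYP-D3(BJ)/def2-SVP in the gas phase is 3.6 kcal/mol above the complex of the two partners, with C6-C5 at 1.96 Å (bond order 0.66), O4-C1 at 1.75 Å (0.71). The path goes on beyond the point at 74% of that stretch: the energy there is still 25.4 kcal/mol above the minimum at the product end of the path. The path has a -21.8 kcal/mol reaction energy in electronic energy between the minima at the two ends of the path at B3LYP-D3(BJ)/def2-SVP in the gas phase.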